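`C[C:7](=O)[N:8](C)[CH2:2][C:4](N)=O`

Notes to self on the bonds that have to be made and broken. C7-C4 forms. C2-C4 breaks, and N8-C7 breaks. C2-N8, drawn single in the starting amide, rises to a double bond in the imine. So one molecule, `C[C:7](=O)[N:8](C)[CH2:2][C:4](N)=O`, comes apart into two: `C[N:8]=[CH2:2]` and `C[C:7](=O)[C:4](N)=O`.

Reading the connectivity: N8 carries a methyl group, the acetyl carbon C7 and the methylene C2. C2 in turn holds the carboxamide carbon C4. The chain C7, N8, C2, C4 is thus already in place, and the acetyl carbon has to reach the carboxamide carbon while the two atoms between them leave as the imine. At the saddle point the reacting atoms form a ring of four atoms: C7, N8, C2 and C4.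

The saddle point and the minima on both sides were optimised at B3LYP-D3(BJ)/def2-SVP in the gas phase; the other levels are single points on those structures. Convention for these notes: what follows is electronic energy at B3LYP-D3(BJ)/def2-SVP in the gas phase wherever nothing else is named, with each barrier counted from the minimum at the reactant end of the path.

Questions to keep in view. How high is the barrier for this four-atom exchange at the level of the geometries? What does each of the other levels give for it? What does the reaction cost between the two end minima? How does the dispersion term count here?

Barriers come before anything else: keeping the structures of the saddle point and of the minima on both sides as B3LYP-D3(BJ)/def2-SVP gave them, the barrier in electronic energy above the minimum at the reactant end of the path in the gas phase is 91.3 kcal/mol at B3LYP-D3(BJ)/def2-SVP, 91.9 kcal/mol at B3LYP/def2-SVP, 96.6 kcal/mol at M06-2X/def2-TZVP and 96.1 kcal/mol at ωB97M-V/def2-TZVP.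

Now the reaction energies, same order of levels. For the geometries' own level the computed value is a reaction energy in electronic energy between the minima at the two ends of the path at B3LYP-D3(BJ)/def2-SVP in the gas phase that comes to 29.8 kcal/mol. Leaving out the dispersion term, there is a reaction energy in electronic energy between the minima at the two ends of the path at B3LYP/def2-SVP//B3LYP-D3(BJ)/def2-SVP in the gas phase that comes to 28.6 kcal/mol. Next comes a reaction energy in electronic energy between the minima at the two ends of the path at M06-2X/def2-TZVP//B3LYP-D3(BJ)/def2-SVP in the gas phase that comes to 30.6 kcal/mol. The fourth entry is a reaction energy in electronic energy between the minima at the two ends of the path at ωB97M-V/def2-TZVP//B3LYP-D3(BJ)/def2-SVP in the gas phase that comes to 29.6 kcal/mol.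

Then the shifts of the barrier. On the dispersion term: at B3LYP-D3(BJ)/def2-SVP, in electronic energy, the D3(BJ) dispersion term moves the barrier, counted from the minimum at the reactant end of the path, by 0.6 kcal/mol, which counts as about the same. For the next level in the row, set against B3LYP-D3(BJ)/def2-SVP, M06-2X/def2-TZVP//B3LYP-D3(BJ)/def2-SVP raises the barrier, counted from the minimum at the reactant end of the path, by 5.4 kcal/mol, both in electronic energy in the gas phase. For the remaining one, set against B3LYP-D3(BJ)/def2-SVP, ωB97M-V/def2-TZVP//B3LYP-D3(BJ)/def2-SVP raises the barrier, counted from the minimum at the reactant end of the path, by 4.8 kcal/mol, both in electronic energy in the gas phase.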